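`O=[C:2]1[CH2:5][C@:9](c2ccccc2)(c2ccoc2)[O:1]1`

C9 of `O=[C:2]1[CH2:5][C@:9](c2ccccc2)(c2ccoc2)[O:1]1` is a quaternary carbon and the one stereocentre of the molecule: it bears a phenyl group and a furyl group, the latter attached through a ring carbon that is not bonded to the furan oxygen. The other two bonds of C9 go to O1 and to C5, and both lie in a four-membered ring. C5 is a methylene carbon with two hydrogens, and it links C9 to C2. C2 is a carbonyl carbon: it bears an exocyclic, unlabelled oxygen through a double bond and is joined to O1 through a single bond. Around the ring the atoms run C2, C5, C9, O1 and back to C2. The reaction as drawn is `O=[C:2]1[CH2:5][C@:9](c2ccccc2)(c2ccoc2)[O:1]1>>O=[C:2]=[O:1].c1ccc([C:9](c2ccoc2)=[CH2:5])cc1`. As drawn, from left to right, this step is a loss of carbon dioxide from a beta-lactone ([2+2] cycloreversion to an alkene).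

The step has one reactant and two products, and all four bonds of the ring change. Two bonds break, C5-C2 and C9-O1, and these two share no atom. C5-C9 rises to a double bond. O1-C2 rises to a double bond. The ring opens into two molecules: `O=[C:2]=[O:1]`, in which C2 bears its two oxygens, and `[CH2:5]=[C:9](c1ccccc1)c1ccoc1`, in which C9 bears the phenyl and furyl groups and C5 is a methylene end. The phenyl and furan rings carry none of the changing bonds, and each stays attached to C9. The two hydrogens stay on C5.

Barriers from the reactant at its lowest located minimum, in electronic energy, in the gas phase, on geometries optimised at B3LYP-D3(BJ)/def2-SVP. Between B3LYP-D3(BJ)/def2-SVP and ωB97M-V/def2-TZVP this step's barrier moves by +7.5 kcal/mol: from 25.1 kcal/mol to 32.6 kcal/mol. The class's own record, 166 steps computed alike: a median move of +6.4 kcal/mol, eight of ten from +4.3 kcal/mol to +8.0 kcal/mol: this step lies inside that span. Add the class's median to a barrier at B3LYP-D3(BJ)/def2-SVP: in eight of ten or more of these steps the sum lay within 2.1 kcal/mol of the barrier at ωB97M-V/def2-TZVP; on a next step of the class allow for as much. Tried on this step: 31.5 kcal/mol expected, 32.6 kcal/mol found at ωB97M-V/def2-TZVP: off by 1.1 kcal/mol, inside the allowance.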